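`Fc1ccccc1[CH2:2][C:4][Cl:1]`

H2-C4 has to be made and H2-C2 has to be broken in `Fc1ccccc1[CH2:2][C:4][Cl:1]>>Fc1ccccc1/[CH:2]=[CH:4]\[Cl:1]`.

The step drawn here, read from left to right, is a 1,2-shift of hydrogen in a singlet carbene.

What is the molecule on the left? It is a carbene, and the carbene carbon is C4, drawn with two bonds and no hydrogen. The one substituent that C4 brings to the step is the chlorine Cl1.

What stands at the other reacting carbon? C2 is a methylene carbon: it holds H2, a second hydrogen without a label, and a six-membered aromatic ring. That ring carries fluorine on the ring carbon next to the one attached to C2.

What is the molecule on the right? It is a chloroalkene and an isomer of the carbene, with the former H2 now on C4. C2-C4 rises to a double bond, and each of its two carbons bears one hydrogen. Counting the double bond twice, C4 has four bonds here against two on the left, and C2 has four on both sides.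

Which way round is the double bond drawn? The aromatic ring on C2 and Cl1 on C4 stand on the same side of C2-C4, a cis arrangement with the two hydrogens on the other side.

Geometries, harmonic frequencies and energies are all computed at B3LYP-D3(BJ)/def2-SVP in the gas phase; for both reaction energies the reactant side's energy is taken off the product side's: a difference between the reactant and the product, each at its lowest located minimum; throughout this class one molecule becomes another.

This step's reaction energy is -63.7 kcal/mol in electronic energy and -61.7 kcal/mol with zero-point energy: a correction of +2.0 kcal/mol.

Zero-point energy is what vibrations hold even at absolute zero; the number of molecules stays the same, so no free motion is traded for vibration: the correction comes from vibrations that have grown stiffer or softer.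

Over 14,077 computed steps of every class in which one molecule becomes another (up to 26 non-hydrogen atoms), around a median of 0.0 kcal/mol, four in five of the corrections lie from -0.9 kcal/mol to +1.8 kcal/mol; for any such step of a class not counted here the electronic reaction energy stands as the estimate; margin 1.8 kcal/mol.

Among 117 counted steps of this class the median correction is +1.6 kcal/mol; +0.8 kcal/mol to +2.0 kcal/mol holds four in five; this step lies at the upper end of that range.

The reaction energy with zero-point energy of a further step of this class is estimated by its electronic reaction energy plus 1.6 kcal/mol, the margin being 0.8 kcal/mol (how far that range reaches from its median); the two margins come from how far the corrections scatter; the error of the level itself is in neither.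

Worked on this step, the rule by the count of molecules keeps -63.7 kcal/mol; computed: -61.7 kcal/mol; 2.0 kcal/mol apart, outside the count's margin of 1.8 kcal/mol.

The class's rule yields -63.7 kcal/mol plus 1.6 kcal/mol, that is -62.1 kcal/mol, and leaves 0.4 kcal/mol to the computed -61.7 kcal/mol: inside the class's margin of 0.8 kcal/mol; the nearer estimate is the class's.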